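In `[CH:9]#[N+:6][S-:1].COC(=O)[C:8](SC)=[CH2:7]>>COC(=O)[C@@:8]1(SC)[CH:9]=[N:6][S:1][CH2:7]1` the bonds to be made are C9-C8 and S1-C7, and the two multiple bonds to be given up in part are C9-N6 and C8-C7. The step drawn here, read from left to right, is a 1,3-dipolar cycloaddition of a nitrile sulfide to an alkene.

The nitrile sulfide `[CH:9]#[N+:6][S-:1]` is an open chain of three heavy atoms, with N6 in the middle. C9 bears one hydrogen and is triply bonded to N6; N6 carries a formal positive charge, and S1, at the other end of the chain, a formal negative charge. The alkene `COC(=O)[C:8](SC)=[CH2:7]` has two unlike ends. C7 is a methylene end with two hydrogens. C8 bears two substituents beside its double bond: a methyl ester group, attached through the carbonyl carbon, and a methylsulfanyl group, attached through sulfur. The new C9-C8 bond joins the hydrogen-bearing end of the chain to the substituted alkene carbon, and the new S1-C7 bond joins the sulfur end to the methylene end. In the same step C9-N6 drops to a double bond and C8-C7 drops to a single bond.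

The product `COC(=O)[C@@:8]1(SC)[CH:9]=[N:6][S:1][CH2:7]1` is a neutral five-membered ring that holds sulfur and nitrogen as neighbours, with no formal charges left on either. C8 is now a ring carbon with four bonds to carbon and sulfur, a stereocentre that keeps the ester and methylsulfanyl groups, and C9 keeps its hydrogen.

The geometries come from B3LYP-D3(BJ)/def2-SVP; the barriers, electronic energies in the gas phase, count from the complex of the two partners. From the separated molecules this step's barrier at B3LYP/def2-SVP reads 9.7 kcal/mol; they first bind to a complex 1.3 kcal/mol below them, and from that complex the barriers here are counted. The depth of the complex is no sharp number here: in a double-zeta basis close partners borrow each other's basis functions, and that lowers both the complex and the transition state by a few kcal/mol against the separated molecules. Between B3LYP/def2-SVP and B3LYP-D3(BJ)/def2-SVP this step's barrier moves by -2.3 kcal/mol: from 11.0 kcal/mol to 8.7 kcal/mol. Eight of ten of the 667 steps of its class computed alike show a move between -3.8 kcal/mol and -1.2 kcal/mol, with a median of -2.7 kcal/mol: this step lies inside that span. In eight of ten or more of these steps the class's median, added to the barrier at B3LYP/def2-SVP, gave the barrier at B3LYP-D3(BJ)/def2-SVP to within 1.5 kcal/mol: on a next step of the class computed alike allow for that much. For this step the sum is 8.3 kcal/mol and the barrier at B3LYP-D3(BJ)/def2-SVP 8.7 kcal/mol: 0.4 kcal/mol apart, within the allowance; without the median added the miss is 2.3 kcal/mol; this step is itself among the 667 steps counted.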